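`c1coc(/[CH:4]=[CH:1]/[CH:2]=[CH2:7])c1.CC(=O)/[CH:9]=[CH:8]/Cl`

The ring of reacting atoms at the saddle point has six members, C4, C1, C2, C7, C9 and C8, and I read them off the reaction as drawn: `c1coc(/[CH:4]=[CH:1]/[CH:2]=[CH2:7])c1.CC(=O)/[CH:9]=[CH:8]/Cl>>CC(=O)[C@H:9]1[CH2:7][CH:2]=[CH:1][C@H:4](c2ccco2)[C@@H:8]1Cl`. I start with the four-carbon chain. It runs C4, C1, C2, C7, with double bonds at C1-C4 and C7-C2. C4 carries the five-membered oxygen ring, and C7 is the bare methylene end. In the other molecule, C9 carries the acetyl group and C8 carries the chlorine. Two bonds form. C7-C9 is one new bond. C4-C8 is the other new bond. The product has a six-membered carbon ring. C1-C4 drops to a single bond, C7-C2 drops to a single bond, and C9-C8 drops to a single bond. C2-C1 rises to a double bond. The step drawn here, read from left to right, is a Diels-Alder reaction.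

The saddle point is exo, with the acetyl group as the reference group. I have that saddle point and the minima on both sides as optimised at B3LYP-D3(BJ)/def2-SVP. Every other level here is a single point on those geometries. My questions are plain. What happens to the barrier on going to PBE0-D3(BJ)/def2-TZVP? What happens on going to ωB97X-D/def2-TZVP? How high does the barrier come out at each level, and what reaction energy goes with each? Energies come next. Unless something else is named, barriers are counted from the separated molecules and given in electronic energy, in the gas phase, at B3LYP-D3(BJ)/def2-SVP.

The shifts come before the heights. With B3LYP-D3(BJ)/def2-SVP as the reference, PBE0-D3(BJ)/def2-TZVP//B3LYP-D3(BJ)/def2-SVP gives a barrier, counted from the separated molecules, that is 1.2 kcal/mol higher, in electronic energy in the gas phase. I stay with the same saddle point for the second single point. With B3LYP-D3(BJ)/def2-SVP as the reference, ωB97X-D/def2-TZVP//B3LYP-D3(BJ)/def2-SVP gives a barrier, counted from the separated molecules, that is 8.0 kcal/mol higher, in electronic energy in the gas phase.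

Now the heights, in the same order of levels. How high is the barrier at each level? The barrier in electronic energy above the separated molecules in the gas phase, always with the saddle point and the minima on both sides as optimised at B3LYP-D3(BJ)/def2-SVP, comes to 11.9 kcal/mol at B3LYP-D3(BJ)/def2-SVP, 13.1 kcal/mol at PBE0-D3(BJ)/def2-TZVP and 19.9 kcal/mol at ωB97X-D/def2-TZVP.

Now the two sides of the step. I keep the same order of levels. The calculation gives a -38.9 kcal/mol reaction energy in electronic energy between the separate, relaxed molecules of the two sides at B3LYP-D3(BJ)/def2-SVP in the gas phase. Next comes a -41.3 kcal/mol reaction energy in electronic energy between the separate, relaxed molecules of the two sides at PBE0-D3(BJ)/def2-TZVP//B3LYP-D3(BJ)/def2-SVP in the gas phase. Last comes a -39.5 kcal/mol reaction energy in electronic energy between the separate, relaxed molecules of the two sides at ωB97X-D/def2-TZVP//B3LYP-D3(BJ)/def2-SVP in the gas phase.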